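Question: how high is the barrier of the step `COc1cccc[n:3]1.C1CC1[CH2:5][Cl:4]>>COc1cccc[n+:3]1[CH2:5]C1CC1.[Cl-:4]`, and how does that number change with the kind of energy quoted?

In the drawing, N3 is the ring nitrogen of the azine, and the ring carbon beside it carries a methoxy group. C5 is a methylene carbon bearing Cl4 and a cyclopropyl group. The drawing has N3-C5 form and C5-Cl4 break, so the right side shows a cation with its formal charge on N3 beside a chloride anion.

The step drawn here, read from left to right, is a Menshutkin-type alkylation of an azine at nitrogen by an alkyl halide.

From these structures one would expect the methoxy group beside N3 to hinder the attack. The forecaster reasoned that a group at that position would slow attack at the ring nitrogen and add lone-pair repulsion toward the electrophile. It reasoned that the cyclopropyl group on C5 should lower the barrier, and that chloride as a leaving group should push it up again. The forecaster concluded that these effects would roughly balance near the usual value for an azine nitrogen and a primary chloride. The whole step was expected to release energy. The forecaster argued that the polar continuum would stabilise the charges strongly, and that the methoxy-bearing cation should be reasonably stable.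

For what follows, barriers are counted from the separated molecules; unless something else is named they are given in electronic energy, in a conductor-like polarizable continuum model of acetonitrile, at ωB97M-V/def2-TZVP//B3LYP-D3(BJ)/ma-def2-SVP (with p functions on hydrogen); the geometries were optimised in that medium too.

The calculation arrives at a 20.3 kcal/mol barrier in electronic energy above the separated molecules at ωB97M-V/def2-TZVP//B3LYP-D3(BJ)/ma-def2-SVP (with p functions on hydrogen) in a conductor-like polarizable continuum model of acetonitrile. The blind forecast of 25.0 kcal/mol for the barrier in electronic energy above the separated molecules at ωB97M-V/def2-TZVP//B3LYP-D3(BJ)/ma-def2-SVP (with p functions on hydrogen) in a conductor-like polarizable continuum model of acetonitrile was 4.7 kcal/mol too high.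

The first correction yields a 20.4 kcal/mol barrier in electronic energy with zero-point energy above the separated molecules at ωB97M-V/def2-TZVP//B3LYP-D3(BJ)/ma-def2-SVP (with p functions on hydrogen) in a conductor-like polarizable continuum model of acetonitrile. The second correction brings a 20.8 kcal/mol barrier in enthalpy above the separated molecules at ωB97M-V/def2-TZVP//B3LYP-D3(BJ)/ma-def2-SVP (with p functions on hydrogen) in a conductor-like polarizable continuum model of acetonitrile. The third correction yields a 31.0 kcal/mol barrier in free energy (harmonic, 1 atm) above the separated molecules at ωB97M-V/def2-TZVP//B3LYP-D3(BJ)/ma-def2-SVP (with p functions on hydrogen) in a conductor-like polarizable continuum model of acetonitrile. Going from electronic energy to free energy (harmonic, 1 atm) at B3LYP-D3(BJ)/ma-def2-SVP (with p functions on hydrogen) in a conductor-like polarizable continuum model of acetonitrile raises the barrier, counted from the separated molecules, by 10.7 kcal/mol.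

The treatment of low modes after Grimme gives each vibration an entropy between that of a harmonic oscillator and that of a free rotor, closer to the rotor the softer the vibration, while zero-point energy and enthalpy stay harmonic. That treatment brings a 32.6 kcal/mol barrier in free energy (low modes after Grimme, 1 atm) above the separated molecules at ωB97M-V/def2-TZVP//B3LYP-D3(BJ)/ma-def2-SVP (with p functions on hydrogen) in a conductor-like polarizable continuum model of acetonitrile.

A change of standard state leads to a 29.1 kcal/mol barrier in free energy (harmonic, 1 M) above the separated molecules at ωB97M-V/def2-TZVP//B3LYP-D3(BJ)/ma-def2-SVP (with p functions on hydrogen) in a conductor-like polarizable continuum model of acetonitrile. With both choices applied, the saddle point stands at a 30.7 kcal/mol barrier in free energy (low modes after Grimme, 1 M) above the separated molecules at ωB97M-V/def2-TZVP//B3LYP-D3(BJ)/ma-def2-SVP (with p functions on hydrogen) in a conductor-like polarizable continuum model of acetonitrile.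

Where the step leads remains to be answered. The path ends with a reaction energy in electronic energy between the minima at the two ends of the path at B3LYP-D3(BJ)/ma-def2-SVP (with p functions on hydrogen) in a conductor-like polarizable continuum model of acetonitrile that comes to -19.1 kcal/mol. The same ends also carry a reaction energy in electronic energy between the minima at the two ends of the path at ωB97M-V/def2-TZVP//B3LYP-D3(BJ)/ma-def2-SVP (with p functions on hydrogen) in a conductor-like polarizable continuum model of acetonitrile that comes to -11.6 kcal/mol. The step then has a reaction energy in electronic energy between the separate, relaxed molecules of the two sides at ωB97M-V/def2-TZVP//B3LYP-D3(BJ)/ma-def2-SVP (with p functions on hydrogen) in a conductor-like polarizable continuum model of acetonitrile that comes to -9.0 kcal/mol. On the whole step, the blind forecast of -8.0 kcal/mol for the reaction energy in electronic energy between the separate, relaxed molecules of the two sides at ωB97M-V/def2-TZVP//B3LYP-D3(BJ)/ma-def2-SVP (with p functions on hydrogen) in a conductor-like polarizable continuum model of acetonitrile was 1.0 kcal/mol too high, which counts as a hit.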